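`c1ccc([C:3](c2ccccn2)=[O+:2][O-:7])nc1.[NH3:5]`

Two bonds have to form, C3-N5 and O7-H5, and one has to break, N5-H5, in the step we have on the board: `c1ccc([C:3](c2ccccn2)=[O+:2][O-:7])nc1.[NH3:5]>>c1ccc([C:3](c2ccccn2)([O:2][OH:7])[NH2:5])nc1`. As drawn, from left to right, this step is an addition of an N-H bond across a carbonyl oxide. Partner A is `[O-:7][O+:2]=[C:3](c1ccccn1)c1ccccn1`, which bears O2, C3 and O7, and partner B is `[NH3:5]`, which bears N5 and H5.

Let us read the structures slowly. C3 carries two pyridine rings, each joined through the carbon next to its ring nitrogen, and a double bond to O2. O2 bears a formal positive charge, and O7, at the end of the chain, bears the formal negative charge. In the product C3-O2 drops to a single bond, and C3 has become a carbon with four single bonds. H5 has to travel from N5 to O7.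

So we have questions for the saddle point. Does N5 reach C3 while H5 still sits on N5? Which partner gives electrons? What does each partner pay to get into shape?

By bond order is meant the Wiberg bond order in the IAO basis, by charge the IAO charge, at B3LYP-D3(BJ)/def2-SVP. The saddle point shows lengths of 2.22 Å for C3-N5 and 2.16 Å for O7-H5 and 1.03 Å for N5-H5 at the transition state. For comparison, we set beside these C3-N5 at 1.44 Å at the product end of the path and O7-H5 at 0.99 Å. How far has each bond come? C3-N5 stands at 22% of its change in bond order at the transition state, while O7-H5 stands at 2% of its change in bond order. N5-H5 stands at 3% of its change in bond order. Now we compare the bonds directly: at the transition state, O7-H5 is less advanced than C3-N5, and N5-H5 and O7-H5 are about equally far along at the transition state. Where on the path are we, then? The three forming and breaking bonds have made 9% of their change in bond order on average at the transition state, and this is an early transition state.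

Now the electrons. Partner B has given up 0.17 e of charge at the transition state, and partner A has taken up 0.17 e of charge at the transition state. On the attacking nitrogen we find N5 with a charge of -0.71 e at the reactant end of the path and N5 with a charge of -0.61 e at the transition state.

We turn to energies. For these, the level is ωB97M-V/def2-TZVP//B3LYP-D3(BJ)/def2-SVP in the gas phase, the energies are given in free energy (low modes after Grimme, 1 M) and a barrier is counted from the separated molecules, unless something else is named. What about the cost of bending each partner? In the calculation, the electronic distortion energy of partner A at B3LYP-D3(BJ)/def2-SVP in the gas phase, 8.7 kcal/mol, is larger than that of partner B, 1.7 kcal/mol. Opposite these costs, the optimised structure has an electronic interaction energy of -17.4 kcal/mol between the two distorted partners at the transition state at B3LYP-D3(BJ)/def2-SVP in the gas phase.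

How high is the climb? The calculation gives a 5.0 kcal/mol barrier above the separated molecules, in free energy (low modes after Grimme, 1 M) at ωB97M-V/def2-TZVP//B3LYP-D3(BJ)/def2-SVP in the gas phase. And where does the step end? The computed step closes with a reaction energy that comes to -37.7 kcal/mol between the separate, relaxed molecules of the two sides, in free energy (low modes after Grimme, 1 M) at ωB97M-V/def2-TZVP//B3LYP-D3(BJ)/def2-SVP in the gas phase.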